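What sits at the reacting atoms in `COC[NH2+:1][BH3-:3].CCC[N:5]=[CH2:4]>>COC[NH:1][BH2:3].CCC[NH:5][CH3:4]`, straight from the drawing: N1 carries a methoxymethyl group, H1 and one further hydrogen, and its fourth bond goes to B3. N1 has the formal plus charge; B3 has the formal minus charge and holds H3 and two further hydrogens. In the imine, N5 carries a propyl group and is double-bonded to C4, a bare methylene end. The step drawn here, read from left to right, is a transfer of two hydrogens from an amine borane to an imine. H1 is the hydrogen taken from nitrogen: H1-N1 breaks and H1-N5 forms. H3 is the hydrogen taken from boron: B3-H3 breaks and H3-C4 forms. C4-N5 drops to a single bond. In the products, N5 bears the former H1 as its new hydrogen and C4, now a methyl group, bears the former H3. N1 is left with one hydrogen and B3 with two, and neither atom has a formal charge in the drawing. Both barriers are electronic energies in the gas phase, counted from the separated molecules, on geometries from B3LYP-D3(BJ)/def2-SVP. This step's barrier is 11.4 kcal/mol at B3LYP/def2-SVP and 2.9 kcal/mol at B3LYP-D3(BJ)/def2-SVP: it moves by -8.5 kcal/mol. In its class 122 steps are computed alike, median move -7.3 kcal/mol; eight of ten of those steps lie between -8.3 kcal/mol and -5.9 kcal/mol: this step lies under the lower end of that span. The barrier at B3LYP-D3(BJ)/def2-SVP of a next step computed alike is estimated by its barrier at B3LYP/def2-SVP with the class's median added, give or take 1.4 kcal/mol: in the class itself that held for eight of ten or more of the steps. This step's own barriers, 11.4 kcal/mol at B3LYP/def2-SVP and 2.9 kcal/mol at B3LYP-D3(BJ)/def2-SVP, differ by 8.5 kcal/mol; with the median added the sum reads 4.1 kcal/mol and misses by 1.2 kcal/mol: within the allowance; the allowance is the longer of the span's two sides from the median, so a step beyond the end nearer the median can still lie within the allowance. This step is not among the 122 steps counted. With the geometries unchanged, a better level, ωB97M-V/def2-TZVP, gives this step a barrier of 12.4 kcal/mol.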